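An ethyl group sits on the reacting nitrogen of the left-hand molecule and a dimethylamide group on the reacting carbon of the right-hand one in the step drawn as `CC[N+:6](=[CH2:2])[O-:1].CN(C)C(=O)[C:4]#[N:8]>>CC[N:6]1[CH2:2][N:8]=[C:4](C(=O)N(C)C)[O:1]1`. As drawn, from left to right, this step is a 1,3-dipolar cycloaddition of a nitrone to a nitrile. The nitrone `[CH2:2]=[N+:6]([O-:1])CC` offers a chain of three reacting atoms: C2, a methylene end bearing two hydrogens; N6, which bears the ethyl group and a formal positive charge; and O1, which bears a formal negative charge. A double bond joins C2 to N6, and a single bond joins N6 to O1. The nitrile `CN(C)C(=O)[C:4]#[N:8]` offers two reacting atoms: C4, which bears the carbonyl carbon of the dimethylamide group, and N8, the terminal atom of the cyano group, with a triple bond between them. The carbonyl group, the two methyl groups on the amide nitrogen and the ethyl group take no part in the bond changes as drawn. Two bonds form: C2-N8 joins the methylene carbon to the terminal nitrogen of the nitrile, and O1-C4 joins the oxygen to the cyano carbon. C2-N6 drops to a single bond, and N8-C4 drops to a double bond. In the product `CC[N:6]1[CH2:2][N:8]=[C:4](C(=O)N(C)C)[O:1]1` the two new bonds close a ring of five atoms, drawn with no formal charges; C4 now bears O1, a double bond to N8 and the dimethylamide group, and C2 stands between N6 and N8. Both barriers are electronic energies in the gas phase, counted from the separated molecules, on geometries from B3LYP-D3(BJ)/def2-SVP. The barrier of this step: 12.3 kcal/mol at B3LYP/def2-SVP; 5.4 kcal/mol at B3LYP-D3(BJ)/def2-SVP; the move, -6.9 kcal/mol. For that change the class's median is -6.4 kcal/mol over 49 steps computed alike; eight of ten lie between -7.1 kcal/mol and -5.6 kcal/mol; this step lies inside that span. Add the class's median to a barrier at B3LYP/def2-SVP: in eight of ten or more of these steps the sum lay within 0.8 kcal/mol of the barrier at B3LYP-D3(BJ)/def2-SVP; on a next step of the class allow for as much. For this step too the sum came within the allowance: 5.9 kcal/mol, 0.5 kcal/mol from its barrier at B3LYP-D3(BJ)/def2-SVP; with nothing added the two barriers lie 6.9 kcal/mol apart; this step is one of the 49 steps counted.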